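Look first at what sits on the reacting atoms in `C=C[N:4]=[N+:9]=[N-:8].C[C:1](CO)=[CH2:2]>>C=C[N:4]1[N:9]=[N:8][CH2:2][C@@:1]1(C)CO`. N4 of the azide carries a vinyl group, and N8 is the free end of the chain of three nitrogens. C1 of the alkene carries a methyl group and a hydroxymethyl group, while C2 is a bare methylene end.

Which bonds must change? N4-C1 forms and N8-C2 forms. C1-C2 drops to a single bond, and so does N4-N9. The drawn product holds a ring of five atoms: N4, N9, N8, C2 and C1. The step drawn here, read from left to right, is a 1,3-dipolar cycloaddition of an azide to an alkene.

What would you expect from these structures alone? The forecaster reasoned that a bond to the fully substituted C1 would cost energy and raise the barrier. The forecaster thought the vinyl group on N4 would help a little. For the whole step, the forecaster argued that trading two pi bonds for two sigma bonds should pay strongly. It expected the new quaternary centre and the ring to temper that gain.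

So how high is the barrier? Unless something else is named, an energy here is an electronic energy at ωB97M-V/def2-TZVP on geometries from B3LYP-D3(BJ)/def2-SVP in the gas phase and a barrier is counted from the separated molecules. The calculation gives a barrier of 21.4 kcal/mol at ωB97M-V/def2-TZVP//B3LYP-D3(BJ)/def2-SVP in the gas phase, in electronic energy, above the separated molecules. The blind forecast of 23.0 kcal/mol for the barrier in electronic energy above the separated molecules at ωB97M-V/def2-TZVP//B3LYP-D3(BJ)/def2-SVP in the gas phase lies 1.6 kcal/mol over the calculated value and counts as a hit.

Now walk through the kinds of energy, starting from that bare electronic energy. Zero-point energy is the vibrational energy that a molecule keeps even at absolute zero. With that term included, you arrive at a barrier of 22.1 kcal/mol at ωB97M-V/def2-TZVP//B3LYP-D3(BJ)/def2-SVP in the gas phase, in electronic energy with zero-point energy, above the separated molecules. Enthalpy is next, with a barrier of 21.7 kcal/mol at ωB97M-V/def2-TZVP//B3LYP-D3(BJ)/def2-SVP in the gas phase, in enthalpy, above the separated molecules. What about free energy? Here the saddle point stands at a barrier of 33.9 kcal/mol at ωB97M-V/def2-TZVP//B3LYP-D3(BJ)/def2-SVP in the gas phase, in free energy (harmonic, 1 atm), above the separated molecules. And if the low modes are handled another way? Then you have a barrier of 34.9 kcal/mol at ωB97M-V/def2-TZVP//B3LYP-D3(BJ)/def2-SVP in the gas phase, in free energy (low modes after Grimme, 1 atm), above the separated molecules. Last comes the standard state, where you meet a barrier of 32.0 kcal/mol at ωB97M-V/def2-TZVP//B3LYP-D3(BJ)/def2-SVP in the gas phase, in free energy (harmonic, 1 M), above the separated molecules and, beside it, a barrier of 33.0 kcal/mol at ωB97M-V/def2-TZVP//B3LYP-D3(BJ)/def2-SVP in the gas phase, in free energy (low modes after Grimme, 1 M), above the separated molecules.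

Now keep the same geometries and change the method. With the saddle point and the minima on both sides kept as optimised at B3LYP-D3(BJ)/def2-SVP, the barrier in electronic energy above the separated molecules in the gas phase comes to 14.8 kcal/mol at B3LYP-D3(BJ)/def2-SVP, 18.6 kcal/mol at B3LYP-D3(BJ)/def2-TZVP, 20.3 kcal/mol at ωB97X-D/6-311+G(d,p), 23.1 kcal/mol at ωB97X-D/def2-TZVP and 21.4 kcal/mol at ωB97M-V/def2-TZVP. Measured from the level of the geometry, the first step up the list is this: in electronic energy in the gas phase, the change from B3LYP-D3(BJ)/def2-SVP to B3LYP-D3(BJ)/def2-TZVP//B3LYP-D3(BJ)/def2-SVP raises the barrier, counted from the separated molecules, by 3.8 kcal/mol. For the second method, in electronic energy in the gas phase, the change from B3LYP-D3(BJ)/def2-SVP to ωB97X-D/6-311+G(d,p)//B3LYP-D3(BJ)/def2-SVP raises the barrier, counted from the separated molecules, by 5.5 kcal/mol. With the triple-zeta basis on that same functional, in electronic energy in the gas phase, the change from B3LYP-D3(BJ)/def2-SVP to ωB97X-D/def2-TZVP//B3LYP-D3(BJ)/def2-SVP raises the barrier, counted from the separated molecules, by 8.3 kcal/mol.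

Where does the step lead? The path ends on a -21.0 kcal/mol reaction energy at B3LYP-D3(BJ)/def2-SVP in the gas phase, in electronic energy, between the minima at the two ends of the path. The step also shows a -25.7 kcal/mol reaction energy at ωB97M-V/def2-TZVP//B3LYP-D3(BJ)/def2-SVP in the gas phase, in electronic energy, between the minima at the two ends of the path. The calculation adds a -33.7 kcal/mol reaction energy at ωB97M-V/def2-TZVP//B3LYP-D3(BJ)/def2-SVP in the gas phase, in electronic energy, between the separate, relaxed molecules of the two sides. The blind forecast of -28.0 kcal/mol for the reaction energy in electronic energy between the separate, relaxed molecules of the two sides at ωB97M-V/def2-TZVP//B3LYP-D3(BJ)/def2-SVP in the gas phase lies 5.7 kcal/mol over the calculated value.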